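`FC(F)(F)[C:9]#[N+:1][S-:7].CC(=O)[C:3]#[CH:6]`

A trifluoromethyl group sits on C9 of the nitrile sulfide `FC(F)(F)[C:9]#[N+:1][S-:7]`, and an acetyl group sits on C3 of the alkyne `CC(=O)[C:3]#[CH:6]`, whose other reacting carbon, C6, carries one hydrogen. The product side is `CC(=O)[c:3]1[s:7][n:1][c:9](C(F)(F)F)[cH:6]1`.

The step drawn here, read from left to right, is a 1,3-dipolar cycloaddition of a nitrile sulfide to an alkyne.

In the nitrile sulfide, the chain runs from C9 through N1 to S7, with a triple bond drawn between C9 and N1. N1 carries the formal plus charge and S7 the formal minus charge, and S7 has no other partner. In the alkyne, a triple bond is drawn between C3 and C6, and the carbonyl carbon of the acetyl group is bonded directly to C3. Two bonds are new on the product side: C9-C6 forms between the nitrile carbon and the hydrogen-bearing alkyne carbon, and S7-C3 forms between the sulfur and the acetyl-bearing alkyne carbon. No bond is gone. C9-N1 and C6-C3, each triple on the left, are drawn as ring bonds on the right. The product carries no formal charges, and its five-membered ring has sulfur and nitrogen as neighbours.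

The comparison is of electronic energies in the gas phase; the geometries come from B3LYP-D3(BJ)/def2-SVP and stay the same at both levels; reaction energies are differences between the separate, relaxed molecules of the two sides. This step's reaction energy reads -95.1 kcal/mol at B3LYP-D3(BJ)/def2-SVP and -102.0 kcal/mol at ωB97M-V/def2-TZVP; that is a shift of -6.9 kcal/mol. Within the class, over 396 counted steps, the shift has a median of -6.5 kcal/mol, eight of ten from -8.3 kcal/mol to -4.7 kcal/mol; this step, one of those counted, lies inside that span. On a further step of the class, take 6.5 kcal/mol off the value at B3LYP-D3(BJ)/def2-SVP, and the result estimates its reaction energy at ωB97M-V/def2-TZVP, usually to within 1.8 kcal/mol, that span's farthest reach from its median; the margin is on the shift between the two levels alone, not on how accurate either level is. For this step the rule yields -95.1 kcal/mol less 6.5 kcal/mol, that is -101.6 kcal/mol, where ωB97M-V/def2-TZVP gives -102.0 kcal/mol, a gap of 0.4 kcal/mol, inside the margin.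

How often such an estimate holds was counted on some computed cases of the class; for further cases it may hold less often.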